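`C1C(=O)NC[CH2:5][N:4]([CH2:6]1)[C:2]([c:7]1[cH:3]c(sc1NC(=O)Nc1ccc(F)c(c1Cl)Cl)C(C)(C)C)=[O:1]`

On one side of the amide carbon C2 sits the thiophene carbon C7, whose ring carries the urea on the adjacent carbon. On the other side, the nitrogen N4 holds the methylenes C5 and C6, which belong to a lactam ring. Here is the molecule on our board:

`C1C(=O)NC[CH2:5][N:4]([CH2:6]1)[C:2]([c:7]1[cH:3]c(sc1NC(=O)Nc1ccc(F)c(c1Cl)Cl)C(C)(C)C)=[O:1]`

Our moving part is C2-N4. No bond forms or breaks: this is a rotation around the bond from carbon to nitrogen of a tertiary amide. One calculation supplies everything we write up here. The source of geometries and energies is OrbMol v2, a neural network potential.

The forecaster had the drawing, the kind of step, a note on the starting form and no number. It began from the cost of taking the nitrogen lone pair out of the carbonyl system in a simple tertiary amide. It reasoned that the electron-rich thiophene, donating into C2 through C7, competed with the nitrogen and trimmed that cost a little. It then expected the urea hydrogen to bond to O1, polarising the carbonyl, strengthening the nitrogen's donation and raising the barrier, while holding the carbonyl near the thiophene plane. That near-planarity, it judged, pushed the lactam methylenes against C3 and its hydrogen, straining the start and offsetting part of the gain, while the flexible lactam ring would accept a pyramidal nitrogen at little penalty. The two rotamers differed only in which methylene lay beside O1, with the real differences two bonds further out, and it placed the end about level with the start, perhaps a touch above. At the transition state it pictured the axis stretched to about a single bond, with the nitrogen pyramidal.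

Barriers count from the starting form, as gas-phase electronic energy, except where stated. We find a saddle point 9.0 kcal/mol above the start in electronic energy. The path started from a single initial conformer. Alongside it we write down 9.1 kcal/mol as the free energy of activation at 298 K and one atmosphere (low modes treated after Grimme) and a return barrier of 11.5 kcal/mol in electronic energy. The step ends 2.5 kcal/mol below its start in electronic energy. The free energy of the step at 298 K comes to -2.5 kcal/mol.

Now we follow the lactam methylenes around the turn. At the outset C6 stands on the side of O1, and at the finish C5 does. At the top C6 and C5 straddle the carbonyl plane and lean toward O1. The torsion O1-C2-N4-C5 moves from about 140° at the outset to 64° at the top and to about 5° at the finish. The torsion angle O1-C2-N4-C6 passes from about -5° through -63° at the top to about -150°.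

Next we read the axis and its nitrogen. C2-N4 is 1.37 Å at the outset, 1.44 Å at the top and 1.36 Å at the finish. The sum of the three bond angles at N4 is 352° at the outset, about 335° at the top and 357° at the finish. Only one of the two ways over the top was calculated.

Then we look out along the carbonyl to the thiophene. C2-O1 is 1.23 Å at the outset, 1.23 Å at the top and 1.24 Å at the finish. C2-C7 runs from 1.48 Å through 1.45 Å at the top to 1.48 Å. A turn about C7-C2 comes with the motion. At the top the twist about C7-C2 (zero when flat) comes to about 0°; it is about 30° at the outset and about 30° at the finish.

We also note where these energies come from. OrbMol v2 imitates ωB97M-V in def2-TZVPD.

Now we set the forecast beside the calculation. For the barrier in electronic energy the forecast came to 16.0 kcal/mol, 7.0 kcal/mol too high. The forecast of 0.3 kcal/mol for the end minus the start in electronic energy came out 2.8 kcal/mol too high. For the axis at the saddle point the guess, 1.44 Å, equals what was computed.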